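Bonds to make in `C[n:3]1[n:4][c:2](C2CC2)[o:8][c:7]1=O>>C[N-:3][N+:4]#[C:2]C1CC1.O=[C:7]=[O:8]`: none; bonds to break: C2-O8 and N3-C7, both in the ring of the starting material. That starting material is a neutral ring of five atoms: two neighbouring nitrogens, two carbons and one oxygen. Each bond that breaks has one end that carries a group. N3 holds the methyl group, and C2 holds the cyclopropyl group, attached through one of its three ring carbons. The other two ends, C7 and O8, are neighbours in the ring, and C7 also holds the carbonyl oxygen. N4 stands between N3 and C2, carries no group of its own, and is drawn with a double bond to C2. Cutting the ring at those two places sends out C7 and O8 as a molecule of carbon dioxide, with C7 now double-bonded to both its oxygens. The other product is an open chain of three atoms, N3, N4 and C2: a triple bond joins C2 and N4, N4 bears a positive charge and N3 bears a negative one. This reaction's class has a card (a summary in numbers, counted over reactions of one class), which rests on 34 reactions of our own computing; each is, as drawn, a loss of carbon dioxide from a 1,3,4-oxadiazol-2(3H)-one to a nitrile imine; without exception they start from a 3-methyl-1,3,4-oxadiazol-2-one with a group at position 5, a 3-ethyl-1,3,4-oxadiazol-2-one with a carbon group at position 5, a 5-methyl or 5-phenyl-1,3,4-oxadiazol-2-one with a group on nitrogen 3, or a 5-methyl-3-phenyl-1,3,4-oxadiazol-2-one with a group in the meta position. A barrier counts from the minimum at the reactant end of the path; all energies are electronic, at ωB97M-V/def2-TZVP//B3LYP-D3(BJ)/def2-SVP in the gas phase. Half of the card's barriers lie under 58.8 kcal/mol, half over it; the middle eight tenths reach from 57.0 kcal/mol to 61.1 kcal/mol. Estimating each member by the median of all the others gives a mean absolute error of 1.6 kcal/mol, and 79% of the members come out within two kcal/mol. The card's estimate for this reaction, made without it, comes to 58.8 kcal/mol. Calculated, this reaction's barrier is 57.3 kcal/mol. Among the card's barriers this one lies inside the span that holds eight of ten. The estimate stands 1.5 kcal/mol too high, which is about as large as the 1.6 kcal/mol that the card errs by on the mean. At the saddle point, the card has C2-O8 between 2.30 Å and 2.52 Å in eight of ten reactions and estimates 2.47 Å; calculated: 2.51 Å; the card has N3-C7 between 1.65 Å and 1.76 Å in eight of ten reactions and estimates 1.67 Å; calculated: 1.64 Å.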